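What barrier and what transition state belong to the step `C=CC[N+:7](=[CH2:9])[O-:4].C[C:2]#[C:3]C>>C=CC[N:7]1[CH2:9][C:2](C)=[C:3](C)[O:4]1`?

The forecaster reasoned from its look at the structures that the alkyne would be unactivated and that its two methyl groups would raise the barrier a little. As drawn, from left to right, this step is a 1,3-dipolar cycloaddition of a nitrone to an alkyne. Partner A is `C=CC[N+:7](=[CH2:9])[O-:4]`, which bears O4, N7 and C9, and partner B is `C[C:2]#[C:3]C`, which bears C2 and C3.

The drawing can be read directly. Partner A has an allyl group on N7, which carries the positive formal charge. O4 carries the negative formal charge, and C9 is a methylene end joined to N7 by a double bond. Partner B has a methyl group on each of C2 and C3. Two new bonds form, C9-C2 and O4-C3, and a five-membered ring closes through N7, C9, C2, C3 and O4. C9-N7 drops to a single bond, and C2-C3, a triple bond in partner B, stands as a double bond in the ring.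

The forecaster mistook C9 for the more nucleophilic terminus, which in a nitrone is the oxygen. It expected C9-C2, the stronger of the two new bonds, to be somewhat shorter than O4-C3 at the transition state. The forecaster pictured both forming bonds as long and the alkyne as only slightly bent, but it reasoned that both bonds would still have to engage, so it concluded that the transition state would be central. The forecaster expected a barrier typical of an unactivated, dialkyl-substituted alkyne.

The calculation locates a saddle point with a single imaginary frequency of 411i cm-1, and the path has a single stage. At that point the reacting atoms form a ring of five atoms. The optimised structure has C9-C2 measuring 2.17 Å at the transition state; the forecast of 2.20 Å for C9-C2 is 0.03 Å longer than the calculated value and counts as a hit. The oxygen end comes with O4-C3 measuring 2.18 Å; the forecast of 2.32 Å for O4-C3 is 0.14 Å longer than the calculated value and counts as a hit. The product then has C9-C2 measuring 1.51 Å at the product end of the path and O4-C3 measuring 1.38 Å.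

How far have the bonds come at the saddle point? Here bond orders are Wiberg bond orders in the IAO basis, at B3LYP-D3(BJ)/def2-SVP. The new contacts carry a bond order of 0.34 for C9-C2 at the transition state and a bond order of 0.28 for O4-C3. Beside these stand a bond order of 1.39 for C9-N7, a bond order of 2.43 for C2-C3 and a bond order of 1.23 for N7-O4. The motion at the saddle point is shared out as well: C9-C2 makes up 66% of the stretching of the two forming bonds in the imaginary mode, and O4-C3 makes up 34% of the stretching of the two forming bonds in the imaginary mode. In terms of progress, C9-C2 stands at 35% of its change in bond order at the transition state, and O4-C3 stands at 27% of its change in bond order. On average the two forming bonds stand at 31% of their change in bond order, with a synchronicity of 0.88 at the transition state. The blind forecast that the transition state would be central does not hold: the transition state is early.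

The orbitals of the two partners come next. The calculation places the HOMO of partner A at -6.1 eV at B3LYP-D3(BJ)/def2-SVP and the LUMO of partner A at -0.7 eV at B3LYP-D3(BJ)/def2-SVP. Opposite them stand the HOMO of partner B at -6.8 eV at B3LYP-D3(BJ)/def2-SVP and the LUMO of partner B at 1.5 eV at B3LYP-D3(BJ)/def2-SVP. The gap from the HOMO of partner A to the LUMO of partner B at B3LYP-D3(BJ)/def2-SVP, 7.6 eV, is larger than the gap from the HOMO of partner B to the LUMO of partner A at B3LYP-D3(BJ)/def2-SVP, 6.1 eV.

Now the energies, for which energies are given in electronic energy at ωB97M-V/def2-TZVP//B3LYP-D3(BJ)/def2-SVP in the gas phase and a barrier is counted from the separated molecules, unless something else is named. Reaching the saddle point costs each partner energy: the electronic distortion energy of partner A at B3LYP-D3(BJ)/def2-SVP in the gas phase, 13.4 kcal/mol, is larger than that of partner B, 11.3 kcal/mol. Against that distortion stands an electronic interaction energy of -14.5 kcal/mol between the two distorted partners at the transition state at B3LYP-D3(BJ)/def2-SVP in the gas phase. Across the whole step the calculation gives a -50.3 kcal/mol reaction energy at ωB97M-V/def2-TZVP//B3LYP-D3(BJ)/def2-SVP in the gas phase, in electronic energy, between the separate, relaxed molecules of the two sides. The climb to the saddle point comes out as a barrier of 10.1 kcal/mol at B3LYP-D3(BJ)/def2-SVP in the gas phase, in electronic energy, above the separated molecules. The value carried here as the barrier is a barrier of 14.8 kcal/mol at ωB97M-V/def2-TZVP//B3LYP-D3(BJ)/def2-SVP in the gas phase, in electronic energy, above the separated molecules; the blind forecast of 18.5 kcal/mol for the barrier in electronic energy above the separated molecules at ωB97M-V/def2-TZVP//B3LYP-D3(BJ)/def2-SVP in the gas phase lies 3.7 kcal/mol over the calculated value.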